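The reacting atoms form a ring of six atoms at the saddle point of this step: `Fc1cc(F)cc([C@@H:3]([CH:9]=[CH2:5])[S:2][C:1]#[N:8])c1>>Fc1cc(F)cc(/[CH:3]=[CH:9]\[CH2:5][N:8]=[C:1]=[S:2])c1`. Going round that ring, they are C3, S2, C1, N8, C5 and C9.

Which bonds have to change? In the reactant, C3 carries the ring with two fluorines, a vinyl group and the sulfur, and the sulfur carries the cyano group. N8, the nitrogen of that cyano group, has no bond to C5, the methylene end of the vinyl group. In the product, N8-C5 forms and S2-C3 breaks. C1-S2 rises to a double bond, C3-C9 rises to a double bond, C1-N8 drops from a triple to a double bond, and C9-C5 drops to a single bond. The step drawn here, read from left to right, is a [3,3]-sigmatropic rearrangement of an allylic cyanate or thiocyanate to an isocyanate or isothiocyanate.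

Where do the structures come from? The saddle point and the minima on both sides were optimised at B3LYP-D3(BJ)/def2-SVP in the gas phase. Every other level here is a single point on those geometries.

What does going to PBE0-D3(BJ)/def2-SVP do to the barrier, and what does going to ωB97X-D/6-311+G(d,p) do? How high is the barrier at each level? What follows is electronic energy at B3LYP-D3(BJ)/def2-SVP in the gas phase wherever nothing else is named, with each barrier counted from the reactant at its lowest located minimum.

Take PBE0-D3(BJ)/def2-SVP as the first single point, a second functional on the same basis set. In the calculation, from B3LYP-D3(BJ)/def2-SVP to PBE0-D3(BJ)/def2-SVP//B3LYP-D3(BJ)/def2-SVP the barrier, counted from the reactant at its lowest located minimum, rises by 3.8 kcal/mol; both barriers are in electronic energy in the gas phase. The second single point changes functional and basis set at once. From B3LYP-D3(BJ)/def2-SVP to ωB97X-D/6-311+G(d,p)//B3LYP-D3(BJ)/def2-SVP the barrier, counted from the reactant at its lowest located minimum, rises by 8.7 kcal/mol; both barriers are in electronic energy in the gas phase.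

How high, then, is each barrier? The path from the reactant to the saddle point has a barrier of 15.4 kcal/mol above the reactant at its lowest located minimum, in electronic energy at B3LYP-D3(BJ)/def2-SVP in the gas phase. The first single point shows a barrier of 19.2 kcal/mol above the reactant at its lowest located minimum, in electronic energy at PBE0-D3(BJ)/def2-SVP//B3LYP-D3(BJ)/def2-SVP in the gas phase. The second single point gives a barrier of 24.1 kcal/mol above the reactant at its lowest located minimum, in electronic energy at ωB97X-D/6-311+G(d,p)//B3LYP-D3(BJ)/def2-SVP in the gas phase.

What separates the two ends of the path? Taking the levels in the same order, the calculation finds a reaction energy between the reactant and the product, each at its lowest located minimum, in electronic energy at B3LYP-D3(BJ)/def2-SVP in the gas phase that comes to -15.2 kcal/mol. The first single point shows a reaction energy between the reactant and the product, each at its lowest located minimum, in electronic energy at PBE0-D3(BJ)/def2-SVP//B3LYP-D3(BJ)/def2-SVP in the gas phase that comes to -16.5 kcal/mol, and the second shows a reaction energy between the reactant and the product, each at its lowest located minimum, in electronic energy at ωB97X-D/6-311+G(d,p)//B3LYP-D3(BJ)/def2-SVP in the gas phase that comes to -10.9 kcal/mol.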